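The groups around the reacting atoms can be read directly from the drawing. In the azide `Clc1cccc([N:3]=[N+:4]=[N-:9])c1`, N3 bears a benzene ring with chlorine in the meta position, N4 carries the formal positive charge and N9, at the end of the chain, carries the formal negative charge. In the alkyne `FC(F)(F)C[C:5]#[CH:8]`, C5 bears a trifluoroethyl group, a methylene carbon with the trifluoromethyl group on it, and C8 bears a hydrogen. The reaction as drawn is `Clc1cccc([N:3]=[N+:4]=[N-:9])c1.FC(F)(F)C[C:5]#[CH:8]>>FC(F)(F)C[c:5]1[n:3](-c2cccc(Cl)c2)[n:4][n:9][cH:8]1`. Two bonds form, N3-C5 and N9-C8, so the aryl group on N3 and the trifluoroethyl group on C5 end up on neighbouring ring atoms.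

The step drawn here, read from left to right, is a 1,3-dipolar cycloaddition of an azide to an alkyne.

The forecaster judged that both substituents would matter modestly. The forecaster reasoned that both linear partners would have to distort at the saddle point, and that this distortion would make the climb costly. It thought that placing the two groups side by side would raise the transition state somewhat, and that part of this cost would carry into the product. The forecaster expected a strongly exothermic reaction, since two pi bonds would give way to two sigma bonds and a triazole ring would appear.

For the numbers, here the level is ωB97M-V/def2-TZVP//B3LYP-D3(BJ)/def2-SVP in the gas phase, energies are told in electronic energy and a barrier is measured from the separated molecules, save where something else is named. The calculation arrives at a barrier of 19.4 kcal/mol at ωB97M-V/def2-TZVP//B3LYP-D3(BJ)/def2-SVP in the gas phase, in electronic energy, above the separated molecules. The blind forecast of 26.0 kcal/mol for the barrier in electronic energy above the separated molecules at ωB97M-V/def2-TZVP//B3LYP-D3(BJ)/def2-SVP in the gas phase lies 6.6 kcal/mol over the calculated value.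

Zero-point energy comes next, with a barrier of 20.0 kcal/mol at ωB97M-V/def2-TZVP//B3LYP-D3(BJ)/def2-SVP in the gas phase, in electronic energy with zero-point energy, above the separated molecules. Going from electronic energy to electronic energy with zero-point energy at B3LYP-D3(BJ)/def2-SVP in the gas phase moves the barrier, counted from the separated molecules, by 0.6 kcal/mol: the two values count as about the same. The enthalpy of activation is the heat content of the saddle point minus that of the separated reactants, with vibrational and thermal energy included at constant pressure. In that kind of energy the step shows a barrier of 19.7 kcal/mol at ωB97M-V/def2-TZVP//B3LYP-D3(BJ)/def2-SVP in the gas phase, in enthalpy, above the separated molecules. Going from electronic energy to enthalpy at B3LYP-D3(BJ)/def2-SVP in the gas phase moves the barrier, counted from the separated molecules, by 0.3 kcal/mol: the two values count as about the same.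

Free energy is the next kind: going from electronic energy to free energy (harmonic, 1 atm) at B3LYP-D3(BJ)/def2-SVP in the gas phase raises the barrier, counted from the separated molecules, by 12.6 kcal/mol. The harmonic treatment yields a barrier of 32.0 kcal/mol at ωB97M-V/def2-TZVP//B3LYP-D3(BJ)/def2-SVP in the gas phase, in free energy (harmonic, 1 atm), above the separated molecules. With the low modes after Grimme, the step shows a barrier of 33.7 kcal/mol at ωB97M-V/def2-TZVP//B3LYP-D3(BJ)/def2-SVP in the gas phase, in free energy (low modes after Grimme, 1 atm), above the separated molecules. The standard state comes last: the harmonic treatment gives a barrier of 30.1 kcal/mol at ωB97M-V/def2-TZVP//B3LYP-D3(BJ)/def2-SVP in the gas phase, in free energy (harmonic, 1 M), above the separated molecules, and the Grimme treatment gives a barrier of 31.8 kcal/mol at ωB97M-V/def2-TZVP//B3LYP-D3(BJ)/def2-SVP in the gas phase, in free energy (low modes after Grimme, 1 M), above the separated molecules.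

There remains the place where the step leads. The path ends in a -64.5 kcal/mol reaction energy at ωB97M-V/def2-TZVP//B3LYP-D3(BJ)/def2-SVP in the gas phase, in electronic energy, between the minima at the two ends of the path. The path also shows a -62.5 kcal/mol reaction energy at B3LYP-D3(BJ)/def2-SVP in the gas phase, in electronic energy, between the minima at the two ends of the path. The two sides show a -71.2 kcal/mol reaction energy at ωB97M-V/def2-TZVP//B3LYP-D3(BJ)/def2-SVP in the gas phase, in electronic energy, between the separate, relaxed molecules of the two sides. The blind forecast of -60.0 kcal/mol for the reaction energy in electronic energy between the separate, relaxed molecules of the two sides at ωB97M-V/def2-TZVP//B3LYP-D3(BJ)/def2-SVP in the gas phase lies 11.2 kcal/mol over the calculated value.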